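I start from the reaction as drawn: `C[CH2:5][OH:3].CC(C)(C)[CH:9]=[O:1]>>CC(C)(C)[CH:9]([O:1][CH2:5]C)[OH:3]`. The forecaster's first thought was that this would be an alcohol adding to an aldehyde, and that the usual proton relay would be missing from this bonding pattern.

I read the labels and commit to them. C9 carries the tert-butyl group. C5 carries a methyl group and starts on O3. In the product, O3 keeps its hydrogen and sits on C9, while C5 sits on O1. So C9-O3 forms, O1-C5 forms, C5-O3 breaks, and C9-O1 drops to a single bond. C5, O3, C9 and O1 are the reacting atoms, and at the transition state they form a ring of four atoms. Partner A is `CC(C)(C)[CH:9]=[O:1]`, which bears O1 and C9, and partner B is `C[CH2:5][OH:3]`, which bears O3 and C5.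

Now the forecast, step by step. The forecaster reasoned that a carbon moving between two oxygens across four centres would pass through an awkward geometry at C5. That geometry would be neither a clean backside displacement nor a stabilised cation. The forecaster judged that the tert-butyl group would give no help. It thought that the methyl on C5 would do little for the migrating carbon. It assumed that no acid, base or second alcohol would be there to shuttle charge. The barrier should therefore lie above what a proton-mediated addition would cost. For the geometry, C5 should sit roughly midway between the two oxygens. The forecaster expected O1-C5 to be of similar length to the stretched C5-O3, and slightly longer because it would still be forming. The forecaster reasoned that a close to symmetric carbon transfer and a small overall energy change would place the transition state near the middle of the path.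

I go to the calculation now, and I take the geometry before any energy. The path has a single stage. The transition state carries a single imaginary frequency of 584i cm-1.

I begin with the bond that breaks. The path opens with a C5-O3 distance of 1.42 Å at the reactant end of the path, and the transition state has a C5-O3 distance of 2.07 Å at the transition state. The forecast of 1.95 Å for C5-O3 came out 0.12 Å too short, which counts as a hit.

Next, the bond that forms on the carbonyl oxygen. The optimised structure has an O1-C5 distance of 2.23 Å. The forecast of 2.02 Å for O1-C5 came out 0.21 Å too short. Next comes an O1-C5 distance of 1.42 Å at the product end of the path. I set the two transferring contacts side by side: C5-O3 at the transition state, 2.07 Å, is shorter than O1-C5, 2.23 Å.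

One bond remains. The transition state has a C9-O3 distance of 1.52 Å at the transition state, and the path closes with a C9-O3 distance of 1.41 Å at the product end of the path.

Lengths alone do not tell me how far each bond has come, so I need a second measure. By bond order is meant the Wiberg bond order in the IAO basis, by charge the IAO charge, at B3LYP-D3(BJ)/def2-SVP. I go bond by bond. C9-O3 has covered 78% of the way to its product bond order at the transition state. O1-C5 has covered 36% of the way to its product bond order. C5-O3 has covered 60% of the way to its product bond order. I want one figure for the whole ring. On average the three forming and breaking bonds stand at 58% of their change in bond order. The blind forecast that the transition state would be central holds: this is a central transition state.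

I still want to know where the charge goes. Partner A has taken up 0.27 e of charge at the transition state, and partner B has given up 0.27 e of charge at the transition state.

That leaves the energies, and I take them last. What follows is electronic energy at ωB97M-V/def2-TZVP on geometries from B3LYP-D3(BJ)/def2-SVP in the gas phase wherever nothing else is named, with each barrier counted from the complex of the two partners. I fix the end of the step. The two minima differ by a -10.7 kcal/mol reaction energy in electronic energy between the minima at the two ends of the path at ωB97M-V/def2-TZVP//B3LYP-D3(BJ)/def2-SVP in the gas phase.

Then I split the cost at the top between the partners. Partner B pays an electronic distortion energy of partner B of 56.9 kcal/mol at B3LYP-D3(BJ)/def2-SVP in the gas phase. Partner A pays an electronic distortion energy of partner A of 25.8 kcal/mol at B3LYP-D3(BJ)/def2-SVP in the gas phase. Against these stands an electronic interaction energy of -24.9 kcal/mol between the two distorted partners at the transition state at B3LYP-D3(BJ)/def2-SVP in the gas phase.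

Two barriers remain to read. One is a 57.9 kcal/mol barrier in electronic energy above the separated molecules at B3LYP-D3(BJ)/def2-SVP in the gas phase. The one I came for is a 66.8 kcal/mol barrier in electronic energy above the complex of the two partners at ωB97M-V/def2-TZVP//B3LYP-D3(BJ)/def2-SVP in the gas phase. The blind forecast of 56.0 kcal/mol for the barrier in electronic energy above the complex of the two partners at ωB97M-V/def2-TZVP//B3LYP-D3(BJ)/def2-SVP in the gas phase came out 10.8 kcal/mol too low.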